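On first sight of the two structures the forecaster thought that two hydrogens would pass in one motion from a single molecule to the two nitrogens of a double bond. I want the cast named before I follow that thought. Partner A is `C[CH:8](N)[NH2:6]`, which bears H6, H8, N6 and C8, and partner B is `[H]/N=C\[N:3]=[N:9]/[H]`, which bears N3 and N9. C8 carries H8, a methyl group and two amino groups, and N6 is the nitrogen of one of those amino groups. N6 carries H6. N3 and N9 share a double bond, and N3 stands on the carbon of a carbon-nitrogen double bond. I read the changes off the drawing. C8-H8 and N6-H6 break. H8-N3 and H6-N9 form. C8-N6 rises to a double bond. N3-N9 drops to a single bond. C8, H8, N3, N9, H6 and N6 make a ring of six atoms at the transition state.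

Back to the forecaster. The forecaster reasoned that two nitrogen lone pairs beside C8 should help H8 depart readily. It reasoned that the lone pair on N6 should collapse into the new carbon-nitrogen double bond as H8 left. N3 and N9 were thought to be electron-poor and ready for the pair of hydrogens. The forecaster expected a clearly exothermic step. It argued that these features should lower the barrier. The forecaster reasoned that a step driven by the motion of H8 should stretch C8-H8 only moderately at the transition state. It expected H8-N3 to be still long there. It pictured a transition state in the middle of the path.

I turn to the calculation, and I start with energy. Energies are given in electronic energy at ωB97M-V/def2-TZVP//B3LYP-D3(BJ)/def2-SVP in the gas phase, unless something else is named, and a barrier is counted from the separated molecules. How high is the climb to the saddle point? On the geometries optimised at B3LYP-D3(BJ)/def2-SVP, the saddle point's and those of the minima on both sides, the barrier in electronic energy above the separated molecules in the gas phase comes to 15.9 kcal/mol at B3LYP-D3(BJ)/def2-SVP, 28.8 kcal/mol at M06-2X/def2-TZVP and 30.7 kcal/mol at ωB97M-V/def2-TZVP. The blind forecast of 18.0 kcal/mol for the barrier in electronic energy above the separated molecules at ωB97M-V/def2-TZVP//B3LYP-D3(BJ)/def2-SVP in the gas phase lies 12.7 kcal/mol under the calculated value.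

I check the saddle point itself. It carries a single imaginary frequency of 1120i cm-1. I take the carbon end now. The path sets out with C8-H8 measuring 1.11 Å at the reactant end of the path. The optimised structure of the saddle point has C8-H8 measuring 1.40 Å at the transition state. The forecast of 1.32 Å for C8-H8 is 0.08 Å shorter than the calculated value and counts as a hit.

Next comes the nitrogen that receives H8. At the other end of the path stands H8-N3 measuring 1.01 Å at the product end of the path. The saddle point has H8-N3 measuring 1.24 Å at the transition state. The forecast of 1.45 Å for H8-N3 is 0.21 Å longer than the calculated value.

I look at H6 next. I note N6-H6 measuring 1.02 Å at the reactant end of the path. The geometry of the saddle point then has N6-H6 measuring 1.06 Å at the transition state and H6-N9 measuring 1.77 Å. H8-N3 at the transition state, 1.24 Å, is shorter than H6-N9, 1.77 Å.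

Which partner pays for that geometry? The electronic distortion energy of partner A at B3LYP-D3(BJ)/def2-SVP in the gas phase, 28.2 kcal/mol, is larger than that of partner B, 10.3 kcal/mol. Against that cost stands an electronic interaction energy of -22.5 kcal/mol between the two distorted partners at the transition state at B3LYP-D3(BJ)/def2-SVP in the gas phase. I look at the frontier orbitals. The gap from the HOMO of partner A to the LUMO of partner B at B3LYP-D3(BJ)/def2-SVP, 3.8 eV, is smaller than the gap from the HOMO of partner B to the LUMO of partner A at B3LYP-D3(BJ)/def2-SVP, 8.1 eV.

Now the electrons. Bond orders are Wiberg bond orders in the IAO basis and charges are IAO charges, at B3LYP-D3(BJ)/def2-SVP. Partner A has given up 0.40 e of charge at the transition state, and partner B has taken up 0.40 e of charge at the transition state. I read the bonds at the saddle point one pair at a time. The two around H8 show C8-H8 with a bond order of 0.39 at the transition state and H8-N3 with a bond order of 0.50. The two around H6 show N6-H6 with a bond order of 0.78 and H6-N9 with a bond order of 0.14. The heavy atoms show C8-N6 with a bond order of 1.18 and N3-N9 with a bond order of 1.40.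

What moves in the imaginary mode? Of the stretching of the four forming and breaking bonds in the imaginary mode, C8-H8 makes up 54%. Of the stretching of the four forming and breaking bonds in the imaginary mode, H8-N3 makes up 42%.

How far has each bond come? For the pair around H8, C8-H8 has covered 58% of the way to its product bond order at the transition state, and H8-N3 has covered 56% of the way to its product bond order. For the pair around H6, N6-H6 has covered 16% of the way to its product bond order, and H6-N9 has covered 14% of the way to its product bond order. Now all four at once. On average the four forming and breaking bonds stand at 36% of their change in bond order. The blind forecast that the transition state would be central does not hold: this is an early transition state.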